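Both paths start from the same pair of molecules. One is `N#CC[C:2]#[N+:1][S-:7]`: a chain C2, N1, S7 with a cyanomethyl arm on C2, a formal plus charge on N1 and a formal minus charge on S7. The other is `C[C:3](C)=[CH:5]CC#N`, whose double bond joins C3, carrying two methyl groups, to C5, carrying a hydrogen and a cyanomethyl arm. The two ends of the chain, C2 and S7, bond to the two ends of that double bond. What comes out on either path is a ring of five atoms. Also shared: C3-C5 drops to a single bond, and C2-N1, triple as drawn in the reactant, is double as drawn in the product. Nothing breaks outright on either path, as drawn. N1 stays bonded to both C2 and S7, and the cyanomethyl arms stay where they are, one on C2, one on C5.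

The fork is a question of which end meets which. On the methyl-bearing carbon at sulfur path, `N#CC[C:2]#[N+:1][S-:7].C[C:3](C)=[CH:5]CC#N>>C[C:3]1(C)[S:7][N:1]=[C:2](CC#N)[C@H:5]1CC#N`, C2-C5 forms and S7-C3 forms. This gives `C[C:3]1(C)[S:7][N:1]=[C:2](CC#N)[C@H:5]1CC#N`, where the ring runs S7, N1, C2, C5, C3 and back to S7, with the two methyl groups on the carbon bonded to sulfur. On the methyl-bearing carbon at carbon path, `N#CC[C:2]#[N+:1][S-:7].C[C:3](C)=[CH:5]CC#N>>C[C:3]1(C)[C:2](CC#N)=[N:1][S:7][C@H:5]1CC#N`, C2-C3 forms and S7-C5 forms. This gives `C[C:3]1(C)[C:2](CC#N)=[N:1][S:7][C@H:5]1CC#N`, where the ring runs S7, N1, C2, C3, C5 and back to S7, with the two methyl groups on the carbon bonded to C2. Same atoms in the ring, other way round at the alkene end.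

Open points to work through: how long are the new bonds at each transition state? How high is each barrier from the shared start? Where do the charges on the two alkene carbons stand on each path? What do the two products come to?

A note on terms: by bond order is meant the Wiberg bond order in the IAO basis, by charge the IAO charge, at B3LYP-D3(BJ)/def2-SVP.

Bonds that close the ring, then. The optimised structure has lengths of 2.26 Å for C2-C5 and 2.82 Å for S7-C3 at the transition state of the methyl-bearing carbon at sulfur path. On the other fork, the computed structure has lengths of 2.26 Å for C2-C3 and 2.76 Å for S7-C5 at the transition state of the methyl-bearing carbon at carbon path. Where do these saddle points stand between reactants and products? The transition state is early in both paths.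

Now the energies. Barriers are counted from the separated molecules; unless something else is named they are given in electronic energy, in the gas phase, at ωB97M-V/def2-TZVP//B3LYP-D3(BJ)/def2-SVP. Set side by side, the barrier in electronic energy above the separated molecules at ωB97M-V/def2-TZVP//B3LYP-D3(BJ)/def2-SVP in the gas phase on the methyl-bearing carbon at carbon path, 7.6 kcal/mol, and that on the methyl-bearing carbon at sulfur path, 6.9 kcal/mol, are about the same. As a gap, the barrier in electronic energy above the separated molecules at ωB97M-V/def2-TZVP//B3LYP-D3(BJ)/def2-SVP in the gas phase of the methyl-bearing carbon at sulfur path and that of the methyl-bearing carbon at carbon path lie 0.7 kcal/mol apart, which counts as about the same. On naming a path, the methyl-bearing carbon at sulfur path and the methyl-bearing carbon at carbon path lie too close to name a winner.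

What tells the two saddle points apart? Start with the atoms at the ends of the chain: the two paths are about the same in the charge on C2 and the charge on S7, all at the transition state. That leaves the two alkene carbons, and here each one has a different contact on each path: C5 meets C2 on one and S7 on the other, and C3 meets the remaining end. Where C5 bonds to C2, the calculation has C5 with a charge of -0.18 e at the transition state of the methyl-bearing carbon at sulfur path and C3 with a charge of 0.06 e. Where C5 bonds to S7, it has C5 with a charge of -0.14 e at the transition state of the methyl-bearing carbon at carbon path and C3 with a charge of 0.01 e.

And the two rings as products? The reaction energy in electronic energy between the separate, relaxed molecules of the two sides at ωB97M-V/def2-TZVP//B3LYP-D3(BJ)/def2-SVP in the gas phase on the methyl-bearing carbon at carbon path, -58.5 kcal/mol, and that on the methyl-bearing carbon at sulfur path, -57.8 kcal/mol, are about the same.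

Last, the barrier pair again, at the level of the geometries: the barrier in electronic energy above the separated molecules at B3LYP-D3(BJ)/def2-SVP in the gas phase on the methyl-bearing carbon at carbon path, 2.3 kcal/mol, and that on the methyl-bearing carbon at sulfur path, 1.5 kcal/mol, are about the same.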